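We start at the reactant end of the path, with the open chain on the board and the whole step written out: `N#Cc1cccc([C:7]#[N+:1][N-:2][C:8](C(F)(F)F)=[CH2:6])c1>>N#Cc1cccc([C:7]2=[N:1][N:2]=[C:8](C(F)(F)F)[CH2:6]2)c1`. Read the left side atom by atom. C7 carries the aryl ring, whose cyano group stands meta to it. C7 is triple-bonded to N1, which bears a formal positive charge. N1 is joined to N2, which bears a formal negative charge. N2 is bonded to C8, and C8 carries the trifluoromethyl group and a double bond to the methylene end, C6. So the chain runs C7, N1, N2, C8, C6, and its two ends are C7 and C6.

On the right the formal charges are gone and the molecule holds a five-membered ring. Going round it we meet C7, N1, N2, C8 and C6. One bond forms, C7-C6, and no bond breaks. Around the ring the drawing changes too: C8-C6 drops to a single bond, N2-C8 rises to a double bond, and C7-N1 is drawn triple on the left and double on the right. C6 keeps its two hydrogens and now stands between C8 and C7.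

The step drawn here, read from left to right, is a 1,5-electrocyclisation of an N-vinyl nitrile imine.

One convention for the board: unless the sentence names something else, read every energy as electronic energy at B3LYP-D3(BJ)/def2-SVP in the gas phase and every barrier as measured from the minimum at the reactant end of the path. And one for the bonds: by bond order is meant the Wiberg bond order in the IAO basis, by charge the IAO charge.

Our eye goes to C7 and C6, the two atoms that the new bond joins. Once 1% of the stretch of the path in which the bonds change lies behind, the electronic energy at B3LYP-D3(BJ)/def2-SVP in the gas phase has come to 14.1 kcal/mol above the minimum at the reactant end of the path; C7-C6 measures 2.71 Å (bond order 0.12).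

Where does the transition state lie? The transition state comes at 33% of the stretch of the path in which the bonds change.

How high does that saddle point stand? The climb comes out as a 19.3 kcal/mol barrier at B3LYP-D3(BJ)/def2-SVP in the gas phase, in electronic energy, above the minimum at the reactant end of the path. Beside it stands a 15.3 kcal/mol barrier at ωB97M-V/def2-TZVP//B3LYP-D3(BJ)/def2-SVP in the gas phase, in electronic energy, above the minimum at the reactant end of the path.

How far has the forming bond C7-C6 come at the transition state? Early or late is judged here by the bond order: the forming bond has come 28% of its way at the transition state (early under 40%, late over 60%), which makes it early; the place on the way, in per cent of the stretch, is a second measure. Along the path the bonds change in one stage.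

Where along the stretch does C7-C6 pass the midpoint of its change? C7-C6 has made half of its change by 49% of the stretch of the path in which the bonds change.

We look once more at C7 and C6. Once 96% of the stretch of the path in which the bonds change lies behind, the electronic energy at B3LYP-D3(BJ)/def2-SVP in the gas phase has come to 18.5 kcal/mol below the minimum at the reactant end of the path; C7-C6 measures 1.68 Å (bond order 0.95). At 96% of that stretch the path is not yet at its end: the energy there lies 19.0 kcal/mol above the minimum at the product end of the path. The calculation gives a -37.5 kcal/mol reaction energy at B3LYP-D3(BJ)/def2-SVP in the gas phase, in electronic energy, between the minima at the two ends of the path. On the same geometries the more reliable ωB97M-V/def2-TZVP gives this step a reaction energy of -49.0 kcal/mol.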